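`CC(C)(C)[C:5]1=[CH:1][C@:3]2(C)[N:9]=[N:2][C@H:8]1[N:10]=[N:4]2>>CC(C)(C)[c:5]1[cH:8][n:2][n:9][c:3](C)[cH:1]1.[N:10]#[N:4]`

`C[Si](C)(C)C[C:5]1=[CH:1][C@:3]2(C)[N:9]=[N:2][C@H:8]1[N:10]=[N:4]2>>C[Si](C)(C)C[c:5]1[cH:8][n:2][n:9][c:3](C)[cH:1]1.[N:10]#[N:4]`

One class holds both reactions shown: taken from left to right as drawn, either one is a retro-Diels-Alder loss of dinitrogen from the bicyclic adduct of an azine and an alkyne.

The tert-butyl member and the (trimethylsilyl)methyl member share one skeleton on the left-hand side: a single bicyclic molecule in which the bridgeheads C3 and C8 are joined by three bridges of two atoms each, C1 and C5, N9 and N2, N4 and N10, each pair drawn with a double bond. On the right-hand side of each reaction stand two molecules. One is dinitrogen, made of N4 and N10. The other is a six-membered ring of four carbons and two nitrogens. In both members C3-N4 and C8-N10 break, and those two bonds are all that is gone; no pair of atoms is newly joined. N4-N10, double on the left, is a triple bond on the right. C3-N9, C3-C1, C8-N2 and C8-C5, single on the left, gain double-bond character in the new ring, and N2-N9 and C1-C5, double on the left, stand in that ring as well. The changed group sits on C5 on both sides, an atom bonded directly to C8 and two bonds from C3: a tert-butyl group in the tert-butyl member, a (trimethylsilyl)methyl group in the (trimethylsilyl)methyl member. C5 is itself an end of C8-C5 and holds neither of the two broken bonds.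

Both reaction energies are defined alike: the difference between the separate, relaxed molecules of the two sides, with the left-hand side subtracted; the reaction energies compared are electronic ones, from the single level B3LYP-D3(BJ)/def2-SVP; a difference of 1.0 kcal/mol or less is too close to call; above that, the lower reaction energy is the more negative or less positive one; the four numbers rest on the structures optimised in the gas phase.

Taken in the gas phase, the reaction energy is -57.7 kcal/mol in the tert-butyl member's case and -58.9 kcal/mol in the (trimethylsilyl)methyl member's: the (trimethylsilyl)methyl member is lower in reaction energy by 1.2 kcal/mol.

In a conductor-like polarizable continuum model of acetonitrile the reaction energy of the tert-butyl member is -59.5 kcal/mol and that of the (trimethylsilyl)methyl member -61.2 kcal/mol; the difference comes to 1.7 kcal/mol, and the lower value belongs to the (trimethylsilyl)methyl member.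

The difference, the (trimethylsilyl)methyl member's reaction energy less the tert-butyl member's, is what a formal exchange would cost or give: the (trimethylsilyl)methyl member's reaction forwards together with the tert-butyl member's backwards.

On going from the gas phase to the conductor-like model of acetonitrile the reaction energy of the tert-butyl member shifts by -1.8 kcal/mol, the one of the (trimethylsilyl)methyl member by -2.3 kcal/mol; the difference was -1.2 kcal/mol and becomes -1.7 kcal/mol: a change of 0.5 kcal/mol.

The count for this class covers 48 pairs built from 35 reactions: signs aside, the median is 1.8 kcal/mol for a reaction energy's shift and 0.2 kcal/mol for a difference's change, and 0.5 kcal/mol bounds the change in eight pairs out of ten; ranking is possible in the gas phase for 26 pairs: in the conductor-like model of acetonitrile the ranking comes out the same in 25, opposite in none, too close to call in 1; that count includes this pair.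

For a pair of the class that was not counted, no correction is applied: the difference in the gas phase is taken over in the conductor-like model of acetonitrile, and eight times out of ten that misses by 0.5 kcal/mol or less; the lower member stays the lower in 25 of 26 pairs that can be ranked; one reaction energy alone shifts by 1.8 kcal/mol in the median, at least double the 0.2 kcal/mol of a difference; the 0.5 kcal/mol reflects how the differences scatter, not how accurate the continuum model is.

Held against that rule, this pair's difference changes by 0.5 kcal/mol, within the rule's 0.5 kcal/mol; in the gas phase as in the conductor-like model of acetonitrile, the lower reaction energy belongs to the (trimethylsilyl)methyl member.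

How often such an estimate holds was counted on some computed cases of the class; for further cases it may hold less often.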